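A: Start with what is drawn in `N[CH:6]([OH:4])[NH:5][CH:7]=O`. C6 carries the hydroxyl oxygen O4, a free amino group, one hydrogen and N5. N5 is the nitrogen of a formamide: it bears one hydrogen and is bonded to the formyl carbon C7, which has its own carbonyl oxygen.

B: And the products?

A: `[H]/[N:5]=[CH:6]\N` and `O=[CH:7][OH:4]`. The hydroxyl group moves over to the formyl carbon: C7-O4 forms, N5-C7 breaks and C6-O4 breaks. In the drawn product C6-N5 rises to a double bond.

B: So C6, O4, C7 and N5 are the reacting atoms, and they close a ring of four atoms at the transition state. What would one expect from the structures alone?

A: A forecaster who saw only the structures reasoned that both nitrogen lone pairs next to C6 could push in as the hydroxyl group leaves. It therefore expected C6-O4 to change before C7-O4. The forecaster pictured an ion-pair-like region coming first, and it expected O4 to close onto C7 only afterwards while the amide bond gives way. From that sequence the forecaster concluded that the path would run in two stages through one saddle point.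

B: Where would the saddle point sit on such a path?

A: The forecaster judged that the forming bond would look reactant-like there while the breaking bond would have gone further, and on balance it guessed a central transition state. For the barrier, the forecaster reasoned that the four-membered ring and the charge separation would keep it high, and it guessed a value on those grounds.

B: Then let us walk the path. Which conventions apply?

A: For the energies, what follows is electronic energy at B3LYP-D3(BJ)/def2-SVP in the gas phase wherever nothing else is named, with each barrier counted from the minimum at the reactant end of the path. For the bonding, the charges are IAO charges and the bond orders are of Wiberg's kind, in the IAO basis.

B: Where do the three bonds stand at the reactant end of the stretch?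

A: There O4 still belongs to C6 and the amide is whole: at 1% of the stretch of the path in which the bonds change the electronic energy at B3LYP-D3(BJ)/def2-SVP in the gas phase is 13.4 kcal/mol above the minimum at the reactant end of the path, with C7-O4 at 2.58 Å (bond order 0.01), N5-C7 at 1.38 Å (1.17), C6-O4 at 1.43 Å (0.92).

B: Next I want the top of the path. How high is it?

A: The calculation finds a barrier of 55.2 kcal/mol in electronic energy above the minimum at the reactant end of the path at B3LYP-D3(BJ)/def2-SVP in the gas phase. On the same geometry the second method yields a barrier of 54.4 kcal/mol in electronic energy above the minimum at the reactant end of the path at ωB97M-V/def2-TZVP//B3LYP-D3(BJ)/def2-SVP in the gas phase.

B: And against the number given in advance?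

A: The blind forecast of 38.0 kcal/mol for the barrier in electronic energy above the minimum at the reactant end of the path at B3LYP-D3(BJ)/def2-SVP in the gas phase was 17.2 kcal/mol too low.

B: Where on the stretch is that top?

A: In the calculation the transition state lies at 51% of the stretch of the path in which the bonds change. On the question of position, the blind forecast that the transition state would be central holds: judged by how far the bond changes have come, the transition state is central.

B: Now the sequence. What can be said about the two breaking bonds?

A: Between those two, along the path N5-C7 lags behind C6-O4.

B: And the breaking bond at C6 against the new bond at C7?

A: As to that pair, the blind forecast that C6-O4 would change before C7-O4 along the path stays open: the calculation does not settle it.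

B: Does the path divide into separate parts?

A: Regarding its shape, the forecast that the path would run in two stages does not hold: along the path the bonds change in one stage.

B: Last, look at the product end, at where O4 has gone and how far N5 is from C7.

A: The formic acid is assembled there and the formamidine stands apart from it: at 100% of the stretch of the path in which the bonds change the electronic energy at B3LYP-D3(BJ)/def2-SVP in the gas phase is 24.3 kcal/mol above the minimum at the reactant end of the path, with C7-O4 at 1.37 Å (bond order 1.03), N5-C7 at 2.23 Å (0.12), C6-O4 at 2.67 Å (0.00).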